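Start with the drawing, because everything you need is in it: `CO[B:7](OC)[CH2:2][C:1](c1cccc(Cl)c1)=[O:5]>>CO[B:7](OC)[O:5][C:1](c1cccc(Cl)c1)=[CH2:2]`. On the left, B7 carries two methoxy groups and sits on the methylene carbon C2. Next to C2 stands the carbonyl carbon C1, which bears O5 and an aryl ring with a chlorine in the meta position. Which bonds change? B7-O5 forms and B7-C2 breaks, while C2-C1 rises to a double bond and C1-O5 drops to a single bond.

As drawn, from left to right, this step is a 1,3-shift of boron from carbon to oxygen in an alpha-boryl ketone.

What would you weigh before computing anything? The forecaster reasoned that the methoxy oxygens would donate into the empty p orbital of B7 and that B7 would then accept O5 less readily. It argued that the cyclic arrangement would cost energy. It reasoned that B7-C2 would have to be partly broken before the new bond to O5 was well formed. Those costs should fix the height of the climb. And the end of the path? The forecaster expected the boron-oxygen bond to be stronger than the boron-carbon bond. It reasoned that this gain should outweigh trading the carbonyl double bond for a carbon-carbon double bond conjugated with the aryl ring. The step should run downhill.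

You need a convention before any energy: energies are given in electronic energy at ωB97M-V/def2-TZVP//B3LYP-D3(BJ)/def2-SVP in the gas phase, unless something else is named, and a barrier is counted from the reactant at its lowest located minimum.

How high is the climb? The calculation finds a 26.9 kcal/mol barrier in electronic energy above the reactant at its lowest located minimum at ωB97M-V/def2-TZVP//B3LYP-D3(BJ)/def2-SVP in the gas phase. The blind forecast of 22.0 kcal/mol for the barrier in electronic energy above the reactant at its lowest located minimum at ωB97M-V/def2-TZVP//B3LYP-D3(BJ)/def2-SVP in the gas phase was 4.9 kcal/mol too low.

But which energy do you mean by the barrier? Take zero-point energy on board and you have a 24.8 kcal/mol barrier in electronic energy with zero-point energy above the reactant at its lowest located minimum at ωB97M-V/def2-TZVP//B3LYP-D3(BJ)/def2-SVP in the gas phase. Enthalpy brings you to a 24.6 kcal/mol barrier in enthalpy above the reactant at its lowest located minimum at ωB97M-V/def2-TZVP//B3LYP-D3(BJ)/def2-SVP in the gas phase. Free energy comes next, with a 25.3 kcal/mol barrier in free energy (harmonic, 1 atm) above the reactant at its lowest located minimum at ωB97M-V/def2-TZVP//B3LYP-D3(BJ)/def2-SVP in the gas phase.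

What do low modes after Grimme do? Each vibration gets an entropy between that of a harmonic oscillator and that of a free rotor, the softer the vibration the closer to the rotor, while zero-point energy and enthalpy stay harmonic. That treatment gives a 25.2 kcal/mol barrier in free energy (low modes after Grimme, 1 atm) above the reactant at its lowest located minimum at ωB97M-V/def2-TZVP//B3LYP-D3(BJ)/def2-SVP in the gas phase. And the standard state? Switch it and you have a 25.3 kcal/mol barrier in free energy (harmonic, 1 M) above the reactant at its lowest located minimum at ωB97M-V/def2-TZVP//B3LYP-D3(BJ)/def2-SVP in the gas phase, or a 25.2 kcal/mol barrier in free energy (low modes after Grimme, 1 M) above the reactant at its lowest located minimum at ωB97M-V/def2-TZVP//B3LYP-D3(BJ)/def2-SVP in the gas phase.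

Now keep the structures and change the method. Keeping the structures of the saddle point and of the minima on both sides as B3LYP-D3(BJ)/def2-SVP gave them, the barrier in electronic energy above the reactant at its lowest located minimum in the gas phase is 29.2 kcal/mol at B3LYP-D3(BJ)/def2-SVP, 29.9 kcal/mol at B3LYP-D3(BJ)/def2-TZVP, 26.5 kcal/mol at PBE0-D3(BJ)/def2-SVP, 26.5 kcal/mol at PBE0-D3(BJ)/def2-TZVP and 26.9 kcal/mol at ωB97M-V/def2-TZVP. What does each shift come to? Set against B3LYP-D3(BJ)/def2-SVP, B3LYP-D3(BJ)/def2-TZVP//B3LYP-D3(BJ)/def2-SVP moves the barrier, counted from the reactant at its lowest located minimum, by 0.7 kcal/mol, which counts as about the same, both in electronic energy in the gas phase. Set against B3LYP-D3(BJ)/def2-SVP, PBE0-D3(BJ)/def2-SVP//B3LYP-D3(BJ)/def2-SVP lowers the barrier, counted from the reactant at its lowest located minimum, by 2.7 kcal/mol, both in electronic energy in the gas phase. Set against B3LYP-D3(BJ)/def2-SVP, PBE0-D3(BJ)/def2-TZVP//B3LYP-D3(BJ)/def2-SVP lowers the barrier, counted from the reactant at its lowest located minimum, by 2.7 kcal/mol, both in electronic energy in the gas phase.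

Last, put a continuum around the molecule. Going from the gas phase to a conductor-like polarizable continuum model of acetonitrile at B3LYP-D3(BJ)/def2-SVP, in electronic energy, lowers the barrier, counted from the reactant at its lowest located minimum, by 1.6 kcal/mol. Going from the gas phase to the SMD (solvation model based on density) continuum model of acetonitrile at B3LYP-D3(BJ)/def2-SVP, in electronic energy, lowers the barrier, counted from the reactant at its lowest located minimum, by 1.3 kcal/mol. Going from the gas phase to a conductor-like polarizable continuum model of toluene at B3LYP-D3(BJ)/def2-SVP, in electronic energy, moves the barrier, counted from the reactant at its lowest located minimum, by 0.8 kcal/mol, which counts as about the same. Going from the gas phase to the SMD (solvation model based on density) continuum model of toluene at B3LYP-D3(BJ)/def2-SVP, in electronic energy, moves the barrier, counted from the reactant at its lowest located minimum, by 0.4 kcal/mol, which counts as about the same.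

Where does the step lead? The path ends with a reaction energy of -9.9 kcal/mol in electronic energy between the minima at the two ends of the path at ωB97M-V/def2-TZVP//B3LYP-D3(BJ)/def2-SVP in the gas phase. The calculation also has a reaction energy of -9.4 kcal/mol in electronic energy between the minima at the two ends of the path at B3LYP-D3(BJ)/def2-SVP in the gas phase. The two sides show a reaction energy of -9.9 kcal/mol in electronic energy between the separate, relaxed molecules of the two sides at ωB97M-V/def2-TZVP//B3LYP-D3(BJ)/def2-SVP in the gas phase. The blind forecast of -15.0 kcal/mol for the reaction energy in electronic energy between the separate, relaxed molecules of the two sides at ωB97M-V/def2-TZVP//B3LYP-D3(BJ)/def2-SVP in the gas phase was 5.1 kcal/mol too low.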